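`CCC[C:2]#[N+:9][S-:7].c1cncc([C:4]#[CH:1])c1`

Read as drawn, a propyl chain sits on C2 and a pyridine ring sits on C4 in `CCC[C:2]#[N+:9][S-:7].c1cncc([C:4]#[CH:1])c1>>CCC[c:2]1[n:9][s:7][cH:1][c:4]1-c1cccnc1`.

As drawn, from left to right, this step is a 1,3-dipolar cycloaddition of a nitrile sulfide to an alkyne.

The left side holds two molecules. In the nitrile sulfide `CCC[C:2]#[N+:9][S-:7]`, C2 is triple-bonded to N9, N9 carries a formal positive charge, and S7 at the end of the chain carries a formal negative charge. The alkyne `[CH:1]#[C:4]c1cccnc1` has its triple bond C4-C1 at the end of the molecule, with one hydrogen on C1. The right side holds one molecule, the isothiazole `CCC[c:2]1[n:9][s:7][cH:1][c:4]1-c1cccnc1`: a five-membered ring with a nitrogen and a sulfur side by side, and with both formal charges gone. Two bonds are new on that side. C2-C4 forms between the carbon with the propyl chain and the carbon with the pyridine ring, and S7-C1 forms between the sulfur and the carbon with the hydrogen. Two triple bonds are gone as such: C2-N9 and C4-C1 each stand as a bond of the new ring on the right, with their two atoms still joined. No pair of atoms bonded on the left comes apart on the right.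

A reaction energy here is the product side's energy less the reactant side's, taken between the separate, relaxed molecules of the two sides; throughout this class two molecules become one; a single level serves throughout, B3LYP-D3(BJ)/def2-SVP in the gas phase, for geometries and harmonic frequencies too. This step has an electronic reaction energy of -78.8 kcal/mol; with zero-point energy it stands at -74.6 kcal/mol: a correction of +4.2 kcal/mol. Joining two molecules into one turns part of their free motion into vibrations; each vibration holds zero-point energy even at absolute zero, and the product side carries more of that energy. Taking every class together, over 22,029 computed steps in which two molecules become one, none larger than 28 non-hydrogen atoms, the middle one of the corrections is +4.5 kcal/mol; four in five stay between +3.4 kcal/mol and +5.6 kcal/mol; a step of an unknown class can go by this: add 4.5 kcal/mol to its electronic reaction energy, give or take 1.1 kcal/mol. That count is mostly of cycloadditions, though, and a whole class of any kind can lie outside its margin. Counting this class alone, 396 steps give a median correction of +4.1 kcal/mol, four in five between +3.6 kcal/mol and +4.8 kcal/mol; the step told here stands inside that range. The class's rule gives a further step's reaction energy with zero-point energy as its electronic reaction energy plus 4.1 kcal/mol, give or take 0.7 kcal/mol (how far that range reaches from its median); neither margin says how accurate a reaction energy is at this level: each measures the spread of the correction. The coarser rule, worked on this step, gives -74.3 kcal/mol where the calculation has -74.6 kcal/mol: 0.3 kcal/mol apart, inside the coarser rule's margin of 1.1 kcal/mol. By the class's rule the estimate is -78.8 kcal/mol plus 4.1 kcal/mol, or -74.7 kcal/mol: a gap of 0.1 kcal/mol to the computed -74.6 kcal/mol, inside that rule's margin of 0.7 kcal/mol; here the class's rule comes nearer.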